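`CNC(=O)[C:7]([CH2:4][CH2:3][CH:9]=[CH2:6])=[CH2:2]`

The ring of atoms in which the bonds change runs C6, C9, C3, C4, C7, C2, and it stands in this reaction: `CNC(=O)[C:7]([CH2:4][CH2:3][CH:9]=[CH2:6])=[CH2:2]>>CNC(=O)[C:7](=[CH2:4])[CH2:2][CH2:6][CH:9]=[CH2:3]`. On the left, C7 bears the amide group and is double-bonded to the methylene end C2, and C7 is joined through C4 and C3 to C9, which is double-bonded to the methylene end C6. Across the arrow, C6-C2 forms and C3-C4 breaks. In the same step, C9-C3 rises to a double bond, C4-C7 rises to a double bond, C6-C9 drops to a single bond and C7-C2 drops to a single bond. Take the labels away and the two sides draw the same structure. The step drawn here, read from left to right, is a Cope rearrangement. At the saddle point, the calculation has these six atoms in a boat.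

The drawing leaves several questions open. How high does that saddle point lie? From which minimum is its height counted, and what happens to the number when the energy is taken at other levels on the same geometries? And where, in energy, does the step end?

For all that comes now, energies are given in electronic energy at ωB97M-V/def2-TZVP//B3LYP-D3(BJ)/def2-SVP in the gas phase, unless something else is named, and a barrier is counted from the reactant at its lowest located minimum. This step has a barrier in electronic energy above the reactant at its lowest located minimum at ωB97M-V/def2-TZVP//B3LYP-D3(BJ)/def2-SVP in the gas phase that comes to 46.2 kcal/mol.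

A starting point of its own is the minimum that the path itself reaches on the reactant side. From there, the calculation has a barrier in electronic energy above the minimum at the reactant end of the path at ωB97M-V/def2-TZVP//B3LYP-D3(BJ)/def2-SVP in the gas phase that comes to 46.2 kcal/mol.

The level of theory is the next thing to vary. With the saddle point and the minima on both sides kept as optimised at B3LYP-D3(BJ)/def2-SVP, the barrier in electronic energy above the reactant at its lowest located minimum in the gas phase comes to 40.0 kcal/mol at B3LYP-D3(BJ)/def2-SVP, 46.3 kcal/mol at ωB97X-D/6-311+G(d,p), 46.4 kcal/mol at ωB97X-D/def2-TZVP and 46.2 kcal/mol at ωB97M-V/def2-TZVP. Two of these values also stand as shifts against the level on which the geometries were optimised. Going from B3LYP-D3(BJ)/def2-SVP to ωB97X-D/6-311+G(d,p)//B3LYP-D3(BJ)/def2-SVP, in electronic energy in the gas phase, raises the barrier, counted from the reactant at its lowest located minimum, by 6.3 kcal/mol. Going from B3LYP-D3(BJ)/def2-SVP to ωB97X-D/def2-TZVP//B3LYP-D3(BJ)/def2-SVP, in electronic energy in the gas phase, raises the barrier, counted from the reactant at its lowest located minimum, by 6.4 kcal/mol.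

Last comes the far end of the path. The step has a reaction energy of 2.1 kcal/mol in electronic energy between the minima at the two ends of the path at B3LYP-D3(BJ)/def2-SVP in the gas phase. It also has a reaction energy of 2.1 kcal/mol in electronic energy between the minima at the two ends of the path at ωB97M-V/def2-TZVP//B3LYP-D3(BJ)/def2-SVP in the gas phase.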